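In `C[C:7]1=[CH:1][CH2:6][O:5][S@:2](=O)[CH2:8]1>>C[C:7]([CH:1]=[CH2:6])=[CH2:8].O=[S:2]=[O:5]` the two bonds that have to break are C8-S2 and C6-O5, and no bond has to be made between atoms that start apart. As drawn, from left to right, this step is a retro-hetero-Diels-Alder loss of sulfur dioxide from a sultine to a diene. The reactant `C[C:7]1=[CH:1][CH2:6][O:5][S@:2](=O)[CH2:8]1` is a ring of six atoms as drawn, and reading round it gives C7, C1, C6, O5, S2 and C8. The four ring carbons form a connected run, C8, C7, C1, C6, and the two heteroatoms O5 and S2 bridge its ends. C7 carries the methyl group and is double-bonded to C1, which bears one hydrogen. C6 and C8 are both methylene carbons: C6 is attached to the ring oxygen O5, and C8 to the sulfur S2. S2 stands between O5 and C8 and also carries a second oxygen, drawn doubly bonded and without a label. The structure is drawn with a defined configuration at S2. The methyl group on C7, the hydrogen on C1 and the second oxygen on S2 are all outside the list of bonds that change. On the carbon side, C8-C7 rises to a double bond, C1-C6 rises to a double bond and C7-C1 drops to a single bond, which gives the diene `[CH2:6]=[CH:1][C:7](=[CH2:8])C`, an open chain with methylene ends at C6 and C8. The other fragment is `O=[S:2]=[O:5]`: O5-S2 rises to a double bond, and S2 now bears two doubly bonded oxygens and no carbon. The geometries come from B3LYP-D3(BJ)/def2-SVP; the barriers, electronic energies in the gas phase, count from the reactant at its lowest located minimum. At B3LYP-D3(BJ)/def2-SVP this step's barrier is 19.4 kcal/mol, at B3LYP-D3(BJ)/def2-TZVP 14.7 kcal/mol: a move by -4.7 kcal/mol. The class's own record, 78 steps computed alike: a median move of -4.6 kcal/mol, eight of ten from -5.3 kcal/mol to -3.2 kcal/mol: this step lies inside that span. Add the class's median to a barrier at B3LYP-D3(BJ)/def2-SVP: in eight of ten or more of these steps the sum lay within 1.4 kcal/mol of the barrier at B3LYP-D3(BJ)/def2-TZVP; on a next step of the class allow for as much. Tried on this step: 14.8 kcal/mol expected, 14.7 kcal/mol found at B3LYP-D3(BJ)/def2-TZVP: off by 0.1 kcal/mol, inside the allowance.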